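In `CCC[C:2]#[N+:8][S-:6].C/[CH:5]=[CH:4]\C=O>>CCC[C:2]1=[N:8][S:6][C@@H:5](C)[C@H:4]1C=O`, which bonds have to be made and which have to be broken?

As drawn, from left to right, this step is a 1,3-dipolar cycloaddition of a nitrile sulfide to an alkene. Two bonds form: C2-C4 and S6-C5. No pair of atoms bonded on the left stands apart on the right, and what gives way is multiple bonding. C4-C5 drops to a single bond, and C2-N8, drawn triple on the left, stands double on the right.

The left side holds two molecules. One is a nitrile sulfide, a chain of C2, N8 and S6 with a formal positive charge on N8 and a formal negative charge on S6, and a propyl group sits on C2. The other is an enal, with a methyl group on C5 and an aldehyde group on C4, these two groups drawn cis across C4-C5.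

The right side holds one molecule, a dihydroisothiazole, whose ring has five members and which carries no formal charges. There S6 has N8 and C5 as its neighbours, and C2 is bonded to the propyl group, N8 and C4. C4 and C5 are each drawn as stereocentres, with one hydrogen on each.

Both levels are run on one set of geometries, from B3LYP-D3(BJ)/def2-SVP; the energies are electronic, in the gas phase; a reaction energy is the difference between the separate, relaxed molecules of the two sides. From B3LYP/def2-SVP to B3LYP-D3(BJ)/def2-SVP this step's reaction energy goes from -27.8 kcal/mol to -38.0 kcal/mol; the shift is -10.2 kcal/mol. In this class, with 792 steps counted, the median shift is -10.1 kcal/mol, with eight of ten between -11.9 kcal/mol and -8.1 kcal/mol; among those counted, this step lies inside that span. For a further step of this class, take 10.1 kcal/mol off the value at B3LYP/def2-SVP, and the result estimates that step's reaction energy at B3LYP-D3(BJ)/def2-SVP; 2.0 kcal/mol is the margin, that span's farthest reach from its median; the margin tells how well the one level can stand in for the other in this class, not how accurate either is. Worked on this step, -27.8 kcal/mol less 10.1 kcal/mol makes -37.9 kcal/mol; the calculation at B3LYP-D3(BJ)/def2-SVP has -38.0 kcal/mol; the difference, 0.1 kcal/mol, is inside the margin. This step's reaction energy is better taken from ωB97M-V/def2-TZVP, which on the same geometries gives -46.5 kcal/mol.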